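`O=[C:4](O)[NH2:9].C=[CH:1]C`

Four bonds change in this step: C1-H1 breaks, C4-N9 breaks, C1-N9 forms and H1-C4 forms. The reaction as drawn is `O=[C:4](O)[NH2:9].C=[CH:1]C>>C=[C:1](C)[NH2:9].O=[CH:4]O`. One reactant is `[NH2:9][C:4](=O)O`, where C4 is a carbonyl carbon that also carries a hydroxyl group and the amino nitrogen N9. The other reactant is `C=[CH:1]C`, where C1 is the inner alkene carbon, bonded to a methyl group, to the methylene carbon and to H1. In the products the amino group sits on C1, giving `C=[C:1](C)[NH2:9]`, and the former H1 sits on C4, giving `O=CO`. It is a plain swap of two substituents between two carbons, and the double bonds stay where they are drawn.

The four reacting atoms C1, H1, C4 and N9 make up a ring of four at the saddle point. What does that ring look like? How far apart are the atoms of each pair, and which of the four changes has come furthest?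

For the distances, the calculation gives 1.68 Å for H1-C4 and 1.53 Å for C1-N9 and 1.29 Å for C1-H1 and 1.56 Å for C4-N9 at the transition state. Lengths of bonds between different elements are awkward to set against each other, and bond orders serve for that purpose; by bond order is meant the Wiberg bond order in the IAO basis, by charge the IAO charge, at B3LYP-D3(BJ)/def2-SVP on the data set's geometries.

Take the two bonds to nitrogen. N9 is held by both carbons in this picture, and the calculation finds that at the transition state, C4-N9 is less advanced than C1-N9. In shares of the change, C1-N9 has made 73% of its change in bond order at the transition state, and C4-N9 has made 36% of its change in bond order.

Now the hydrogen. H1 has to be handed from C1 to C4. How tightly does each carbon hold it at the saddle point? The calculation gives a bond order of 0.57 for C1-H1 and a bond order of 0.23 for H1-C4. Set against the new bond to nitrogen, C1-N9 is further along than H1-C4 at the transition state. For the two breaking bonds, the calculation finds that C1-H1 and C4-N9 are about equally far along at the transition state.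

Does the hydrogen carry charge while it sits between the two carbons? The calculation puts 0.00 e on H1 at the transition state, next to 0.50 e on C4.

Where does the whole picture stand between the two sides? According to the calculation, on average the four forming and breaking bonds stand at 43% of their change in bond order, and the saddle point is central.

That leaves the energies. A word on conventions: what follows is electronic energy at B3LYP-D3/TZVP in the gas phase wherever nothing else is named, with each barrier counted from the separate reactants, each as the data set optimised it on its own. The RGD1 data set gives the energies, at B3LYP-D3/TZVP; ours, on the set's geometries, are the bond orders and charges, at B3LYP-D3(BJ)/def2-SVP; the set assigned the saddle point to this reaction with a trained classifier, and it reports no path followed from it at a DFT level.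

How high is the climb to this four-membered ring? The calculation gives a barrier of 79.5 kcal/mol in electronic energy at B3LYP-D3/TZVP in the gas phase (above the separate reactants, each as the data set optimised it on its own).

How do the two sides compare? The calculation gives a reaction energy in electronic energy at B3LYP-D3/TZVP in the gas phase (between the molecules of the two sides, each as the data set optimised it on its own) that comes to 9.0 kcal/mol.

And for the way back, the calculation gives a reverse barrier of 70.5 kcal/mol in electronic energy at B3LYP-D3/TZVP in the gas phase (above the separate products, each as the data set optimised it on its own). A second calculation, at the more reliable ωB97M-V/def2-TZVP//B3LYP-D3(BJ)/def2-SVP and with each molecule at its lowest located minimum, gives this step a forward barrier of 91.3 kcal/mol.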